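Consider the trifluoromethyl member, `F/[CH:9]=[CH:8]/[CH:2]=[CH2:6].O=C/[CH:5]=[CH:1]/C(F)(F)F>>O=C[C@H:5]1[C@@H:9](F)[CH:8]=[CH:2][CH2:6][C@@H:1]1C(F)(F)F`, and beside it the methoxy member, `F/[CH:9]=[CH:8]/[CH:2]=[CH2:6].CO/[CH:1]=[CH:5]/C=O>>CO[C@H:1]1[CH2:6][CH:2]=[CH:8][C@H:9](F)[C@@H:5]1C=O`. Both join the same diene, `C=C/C=C/F`, to an unsaturated aldehyde, and they differ in one group on the aldehyde's carbon-carbon double bond. How high is the barrier in each of them, and what else changes from member to member along with it?

The three further members, ethyl, 2-furyl and chloro, belong to the same reaction, and the bond changes are common to all five. Two bonds form, C6-C1 and C9-C5, and the reacting atoms C6, C2, C8, C9, C5 and C1 make up a ring of six atoms at the transition state. As drawn, C6-C2 drops to a single bond, C8-C9 drops to a single bond, C1-C5 drops to a single bond, and C2-C8 rises to a double bond. The product is in each case a six-membered carbocycle with its one ring double bond between C2 and C8.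

The fluorine stands on C9 in every member, and the formyl group stands on C5. The group that varies stands on C1, the carbon that takes up the new bond to C6. It is therefore attached directly to a reacting atom. The members fall into three sets by the atom that joins this group to C1. The trifluoromethyl, ethyl and 2-furyl members attach it through carbon, the methoxy member through oxygen, and the chloro member through chlorine. The 2-furyl group also brings a five-membered ring of its own, joined through the ring carbon next to the ring oxygen.

How high are the barriers, then? For the energies that come next, the level is ωB97M-V/def2-TZVP//B3LYP-D3(BJ)/def2-SVP in the gas phase and the energies are given in electronic energy, unless something else is named; a barrier is counted from the separated molecules. The lowest barrier in electronic energy above the separated molecules at ωB97M-V/def2-TZVP//B3LYP-D3(BJ)/def2-SVP in the gas phase in the series is 13.2 kcal/mol, for the trifluoromethyl member. The highest barrier in electronic energy above the separated molecules at ωB97M-V/def2-TZVP//B3LYP-D3(BJ)/def2-SVP in the gas phase in the series is 23.9 kcal/mol, for the methoxy member. Between these two barriers lies a range of 10.7 kcal/mol between the lowest and the highest value of the barrier in electronic energy above the separated molecules at ωB97M-V/def2-TZVP//B3LYP-D3(BJ)/def2-SVP in the gas phase in the series. Among the other members, the barrier in electronic energy above the separated molecules at ωB97M-V/def2-TZVP//B3LYP-D3(BJ)/def2-SVP in the gas phase for the ethyl member, 18.6 kcal/mol, and that for the 2-furyl member, 18.0 kcal/mol, are about the same. The remaining member shows a barrier of 17.2 kcal/mol in electronic energy above the separated molecules at ωB97M-V/def2-TZVP//B3LYP-D3(BJ)/def2-SVP in the gas phase for the chloro member.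

Which other quantity changes along with these barriers? The whole reaction comes up for inspection before the transition state does, and its energy is available for all five members. In rising order of the reaction energy in electronic energy between the separate, relaxed molecules of the two sides at ωB97M-V/def2-TZVP//B3LYP-D3(BJ)/def2-SVP in the gas phase: the trifluoromethyl member, -49.6 kcal/mol; the chloro member, -47.1 kcal/mol; the ethyl member, -42.6 kcal/mol; the 2-furyl member, -41.3 kcal/mol; the methoxy member, -38.3 kcal/mol.

Does the reaction energy go along with the barrier here?

Among the five members, in every pair that differs in both, the lower barrier in electronic energy above the separated molecules at ωB97M-V/def2-TZVP//B3LYP-D3(BJ)/def2-SVP in the gas phase goes with the lower reaction energy between the separate, relaxed molecules of the two sides.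

Attention now moves to the structure of the transition state itself. Charges are IAO charges and bond orders are Wiberg bond orders in the IAO basis, at B3LYP-D3(BJ)/def2-SVP. How far has the reaction come at this point? The transition state is early in all five members.

Which of the two new bonds has come further in each case? In the methoxy member, C6-C1 has made 52% of its change in bond order at the transition state of the methoxy member, and C9-C5 has made 26% of its change in bond order. Put as a plain statement for that member, at the transition state of the methoxy member, C9-C5 is less advanced than C6-C1. For the trifluoromethyl member, C6-C1 is further along than C9-C5 at the transition state of the trifluoromethyl member. Turning to the 2-furyl member, C6-C1 has made 42% of its change in bond order at the transition state of the 2-furyl member, and C9-C5 has made 31% of its change in bond order.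

What distances stand behind these bond orders? For the bond to the carbon that bears the varied group, in rising order of the length of C6-C1 at the transition state: the methoxy member, 1.98 Å; the ethyl member, 2.06 Å, and the chloro member, 2.08 Å, about the same; the trifluoromethyl member, 2.12 Å, and the 2-furyl member, 2.15 Å, about the same. For the bond to the carbon that bears the formyl group, in rising order of the length of C9-C5 at the transition state: the 2-furyl member, 2.29 Å; the methoxy member, 2.45 Å; the chloro member, 2.49 Å, and the ethyl member, 2.50 Å, and the trifluoromethyl member, 2.50 Å, about the same.

Does the C9-C5 distance go along with the barrier?

Among the five members, in four of the five pairs that differ in both, the lower barrier in electronic energy above the separated molecules at ωB97M-V/def2-TZVP//B3LYP-D3(BJ)/def2-SVP in the gas phase goes with the longer C9-C5 distance at the transition state, in the other one with the shorter; in three further pairs the barrier differs though that distance does not.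

The remaining quantity is the charge, and the two carbons of the aldehyde's double bond are the atoms to read. On C5, in rising order of the charge on C5 at the transition state: the methoxy member, -0.26 e; the chloro member, -0.22 e, and the ethyl member, -0.22 e, and the 2-furyl member, -0.20 e, and the trifluoromethyl member, -0.20 e, about the same. On C1, the atom that bears the varied group, the optimised structures carry -0.16 e on C1 at the transition state of the trifluoromethyl member, -0.12 e on C1 at the transition state of the 2-furyl member and -0.10 e on C1 at the transition state of the chloro member. The two members still open carry -0.08 e on C1 at the transition state of the ethyl member and 0.11 e on C1 at the transition state of the methoxy member.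

Does the charge on C1 go along with the barrier?

Among the five members, in every pair that differs in both, the lower barrier in electronic energy above the separated molecules at ωB97M-V/def2-TZVP//B3LYP-D3(BJ)/def2-SVP in the gas phase goes with the more negative charge on C1 at the transition state; in one further pair the barrier differs though that charge does not.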